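I start where the forecaster started. It could see the two structures, the bonds that change, the level and the medium. It could see no computed number. I take the same seat and look at the drawing.

The step on the page is `C[C:1]([CH:7]=[CH2:9])=[CH2:2].C[CH:3]=[S:5]>>C[C:1]1=[CH:7][CH2:9][C@@H:3](C)[S:5][CH2:2]1`. The step drawn here, read from left to right, is a hetero-Diels-Alder reaction of a diene with a thiocarbonyl compound. Partner A is `[CH2:9]=[CH:7][C:1](=[CH2:2])C`, which bears C1, C2, C7 and C9, and partner B is `C[CH:3]=[S:5]`, which bears C3 and S5.

I read it atom by atom. C1 carries a methyl group, and so does C3. C9-C3 forms. C2-S5 forms. That closes a ring of six atoms: C1, C7, C9, C3, S5, C2. C7-C1 rises to a double bond. C9-C7 drops to a single bond. C1-C2 drops to a single bond. C3-S5 drops to a single bond.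

Now the reasoning from the structures alone. The forecaster reasoned that the carbon-sulfur pi bond was weak. It reasoned that the free-energy barrier should come mainly from two molecules losing translational and rotational freedom as they combine. The forecaster pictured C3 as strongly electrophilic. It reasoned that the diene terminus C9 would reach for C3, so C9-C3 should be the tighter contact. The forecaster thought the larger radius of sulfur should keep C2-S5 noticeably longer. The forecaster reasoned that turning a weak pi bond and a diene pi bond into two sigma bonds would release much energy. That should place the transition state early, with both forming bonds still distant from their final lengths.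

I turn to the calculation and take one thing at a time. Geometry goes first, and I begin with the carbon-carbon contact. In the optimised structure I read C9-C3 measuring 2.30 Å at the transition state. The forecast of 2.22 Å for C9-C3 was 0.08 Å too short, which counts as a hit. Now the contact to sulfur. The computed saddle point has C2-S5 measuring 2.50 Å. The forecast of 2.50 Å for C2-S5 was exactly right, which counts as a hit. For scale I set down the end of the road: C9-C3 measuring 1.54 Å at the product end of the path, and C2-S5 measuring 1.85 Å.

Lengths alone leave me short of a measure of progress. Charges are IAO charges and bond orders are Wiberg bond orders in the IAO basis, at B3LYP-D3(BJ)/def2-SVP. How far have the two new bonds come? C9-C3 has made 32% of its change in bond order at the transition state. C2-S5 has made 33% of its change in bond order. The diene carbons show a C7-C1 bond order of 1.29, a C9-C7 bond order of 1.58 and a C1-C2 bond order of 1.52. In the thiocarbonyl unit I find a C3-S5 bond order of 1.54. On average the two forming bonds stand at 32% of their change in bond order. On the look of the saddle point: the blind forecast that the transition state would be early holds: the transition state is early. The path has a single stage.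

Now the electrons. I line up the HOMO of partner A at -6.4 eV at B3LYP-D3(BJ)/def2-SVP with the LUMO of partner B at -2.1 eV at B3LYP-D3(BJ)/def2-SVP. The gap from the HOMO of partner B to the LUMO of partner A at B3LYP-D3(BJ)/def2-SVP, 5.3 eV, is larger than the gap from the HOMO of partner A to the LUMO of partner B at B3LYP-D3(BJ)/def2-SVP, 4.3 eV. Next I check where the charge went. Partner A has given up 0.13 e of charge at the transition state, and partner B has taken up 0.13 e of charge at the transition state.

Energy comes next, and I need a convention for it. Energies are given in free energy (low modes after Grimme, 1 atm) at ωB97M-V/def2-TZVP//B3LYP-D3(BJ)/def2-SVP in the gas phase, unless something else is named, and a barrier is counted from the separated molecules. Deforming both partners to the saddle geometry comes at a price. The electronic distortion energy of partner A at B3LYP-D3(BJ)/def2-SVP in the gas phase, 14.9 kcal/mol, is larger than that of partner B, 5.8 kcal/mol. Set against that price I find an electronic interaction energy of -15.2 kcal/mol between the two distorted partners at the transition state at B3LYP-D3(BJ)/def2-SVP in the gas phase.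

Where does the step end? The calculation reports a reaction energy in free energy (low modes after Grimme, 1 atm) between the separate, relaxed molecules of the two sides at ωB97M-V/def2-TZVP//B3LYP-D3(BJ)/def2-SVP in the gas phase that comes to -25.4 kcal/mol. I put that number aside and go to the climb itself. I take the electronic figure first: a barrier of 5.4 kcal/mol in electronic energy above the separated molecules at B3LYP-D3(BJ)/def2-SVP in the gas phase. Then comes the number I came for: a barrier of 26.1 kcal/mol in free energy (low modes after Grimme, 1 atm) above the separated molecules at ωB97M-V/def2-TZVP//B3LYP-D3(BJ)/def2-SVP in the gas phase. The blind forecast of 20.0 kcal/mol for the barrier in free energy (low modes after Grimme, 1 atm) above the separated molecules at ωB97M-V/def2-TZVP//B3LYP-D3(BJ)/def2-SVP in the gas phase was 6.1 kcal/mol too low.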